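The forecaster thought first of a methyl group handed over from one atom to another while the molecule falls into two parts. The reactant is `CCNN=O`, with labels `O=[N:1][NH:3][CH2:4][CH3:7]`, and the products are `[CH2:4]=[NH:3]` and `[CH3:7][N:1]=O`. Reading the drawings side by side, the methyl carbon C7 is bonded to C4 in the reactant and to N1 in the nitroso product. So C4-C7 breaks, C7-N1 forms, N3-N1 breaks, and C4-N3 rises to a double bond. The four reacting atoms C4, C7, N1 and N3 make up a ring of four at the saddle point.

The forecaster reasoned that a handover of this kind should be costly. It argued that the carbon-carbon bond to be given up would be strong, and that the methyl carbon would have nothing of its own to steady it while it bridged two atoms. The forecaster held that the bond between the two nitrogens would be harder to part than a plain single bond, since the lone pair on the amine nitrogen was thought to be shared toward the nitroso oxygen. It reasoned that some help should come from that same lone pair beginning the imine double bond. It concluded that the barrier would nonetheless stay very high.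

On the shape of the saddle point, the forecaster assumed that making and breaking would go hand in hand and that the energies of the two sides would be close to balance. The forecaster inferred that the transition state should be central. It expected the carbon-carbon bond to be clearly stretched, and it expected the nitrogen-nitrogen bond to be stretched as well but less so.

Now the geometry from the calculation. The saddle point shows C7-N1 at 2.22 Å and C4-C7 at 2.22 Å and N3-N1 at 2.00 Å at the transition state. A word on definitions is needed next: bond orders are Wiberg bond orders in the IAO basis and charges are IAO charges, at B3LYP-D3(BJ)/def2-SVP on the data set's geometries. The ring at the saddle point has a C7-N1 bond order of 0.40 at the transition state, a C4-C7 bond order of 0.39 and an N3-N1 bond order of 0.43. The bond that becomes the imine double bond shows a C4-N3 bond order of 1.44. On how far the bonds have come: the three forming and breaking bonds have made 56% of their change in bond order on average. The calculation also gives a synchronicity of 0.84 at the transition state.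

The next question is how high the saddle point stands, and a convention comes with it: unless something else is named, an energy here is an electronic energy at B3LYP-D3/TZVP in the gas phase, and a barrier is counted from the reactant as the data set optimised it on its own. The energies are the RGD1 data set's own, at B3LYP-D3/TZVP; the set assigned the saddle point to this reaction with a trained classifier and reports no path followed from it at a DFT level; bond orders and charges are ours, at B3LYP-D3(BJ)/def2-SVP on the data set's geometries. The calculation gives a barrier of 80.8 kcal/mol in electronic energy at B3LYP-D3/TZVP in the gas phase (above the reactant as the data set optimised it on its own). For the two sides it gives a reaction energy of 33.0 kcal/mol in electronic energy at B3LYP-D3/TZVP in the gas phase (between the molecules of the two sides, each as the data set optimised it on its own). At this level, the calculation puts the reaction further uphill than the near balance assumed in the forecast. For the back reaction, methanimine and nitrosomethane recombining, it gives a reverse barrier of 47.8 kcal/mol in electronic energy at B3LYP-D3/TZVP in the gas phase (above the separate products, each as the data set optimised it on its own).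

That leaves the guesses, taken one at a time. On the height: the blind forecast of 62.0 kcal/mol for the barrier in electronic energy at B3LYP-D3/TZVP in the gas phase (above the reactant as the data set optimised it on its own) came out 18.8 kcal/mol too low. On where the saddle point lies between the two sides: the blind forecast that the transition state would be central holds: the saddle point is central. On the carbon-carbon distance: the blind forecast of 2.15 Å for C4-C7 at the transition state came out 0.07 Å too short, which counts as a hit. On the nitrogen-nitrogen distance: the forecast of 1.85 Å for N3-N1 came out 0.15 Å too short, which counts as a hit.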